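`Cl/[CH:8]=[CH:6]/[CH:3]=[CH2:7].CN(C)C(=O)C[CH:2]=[O:4]`

Notes on one swapped group. Same in both reactions: the diene `[CH2:7]=[CH:3]/[CH:6]=[CH:8]/Cl`, with chlorine on its end carbon C8 and a methylene end at C7, and an aldehyde whose carbon C2 and oxygen O4 do the reacting. Drawn out with the dimethylcarbamoyl group, the reaction is `Cl/[CH:8]=[CH:6]/[CH:3]=[CH2:7].CN(C)C(=O)C[CH:2]=[O:4]>>CN(C)C(=O)C[C@H:2]1[C@@H:8](Cl)[CH:6]=[CH:3][CH2:7][O:4]1`. Two bonds form: C8-C2 and C7-O4. The product ring holds six atoms: C2, C8, C6, C3, C7 and O4. C6-C3 rises to a double bond, while C8-C6, C3-C7 and C2-O4 each drop to a single bond.

What differs is one group on the aldehyde. The dimethylcarbamoyl member uses `CN(C)C(=O)C[CH:2]=[O:4]`, and the 4-pyridyl member uses `[O:4]=[CH:2]Cc1ccncc1`. In both, a methylene stands between the group and C2. The changed group is bonded to that methylene, and neither C2 nor O4 carries it. That puts the change further off, beyond the atom next to the reacting carbon.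

Open questions: what does swapping the group do to the barrier? Does C8-C2, the new bond at the carbon nearest the change, look any different at the transition state? And C7-O4, at the other end of the ring? Where does the step end in each member?

The setting, unless another is named: electronic energy, ωB97M-V/def2-TZVP//B3LYP-D3(BJ)/def2-SVP, the gas phase, with a barrier measured from the separated molecules. On the barrier, going from the dimethylcarbamoyl member to the 4-pyridyl member lowers the barrier in electronic energy above the separated molecules at ωB97M-V/def2-TZVP//B3LYP-D3(BJ)/def2-SVP in the gas phase by 2.3 kcal/mol, from 25.4 kcal/mol to 23.1 kcal/mol.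

Now the transition state of each member, where the reacting atoms form a ring of six atoms, endo in both. By bond order is meant the Wiberg bond order in the IAO basis, at B3LYP-D3(BJ)/def2-SVP. How long is C8-C2 in each member, then C7-O4, how far have the two bonds come, and how evenly? In the calculation, the two members are about the same in the C8-C2 distance, the C7-O4 distance, the mean share of their change in bond order that the two forming bonds have made and the synchronicity, all at the transition state. Along the path, the transition state is central in both members.

Then to the end of the step, the ring-closed products: the reaction energy in electronic energy between the separate, relaxed molecules of the two sides at ωB97M-V/def2-TZVP//B3LYP-D3(BJ)/def2-SVP in the gas phase for the dimethylcarbamoyl member, -30.5 kcal/mol, and that for the 4-pyridyl member, -29.8 kcal/mol, are about the same.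

One last look at the two barriers: the barrier in electronic energy above the separated molecules at B3LYP-D3(BJ)/def2-SVP in the gas phase for the dimethylcarbamoyl member, 19.4 kcal/mol, is higher than that for the 4-pyridyl member, 15.9 kcal/mol.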